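`FC(F)[C:4](=[CH2:6])[N-:7][N+:9]#[C:5]c1ccccc1>>FC(F)[C:4]1=[N:7][N:9]=[C:5](c2ccccc2)[CH2:6]1`

`c1ccc([C:5]#[N+:9][N-:7][C:4](c2ccoc2)=[CH2:6])cc1>>c1ccc([C:5]2=[N:9][N:7]=[C:4](c3ccoc3)[CH2:6]2)cc1`

The two reactions drawn here belong to one class: read from left to right, each is a 1,5-electrocyclisation of an N-vinyl nitrile imine.

One group is swapped between the two starting materials: the difluoromethyl member has a difluoromethyl group on C4, and the 3-furyl member has a 3-furyl group in that spot. The rest of the two drawings is identical. Each molecule is an open chain with a phenyl ring on C5. C5 is triple-bonded to N9, N9 is bonded to N7, N7 is bonded to C4, and C4 is double-bonded to the methylene end, C6. As drawn, N9 carries a formal positive charge and N7 a formal negative charge.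

The bond changes are shared by both members. The two ends of the chain meet and C5-C6 forms, the one new bond. No bond breaks. In the same step, C4-C6 drops to a single bond, N7-C4 rises to a double bond, and C5-N9 goes from a triple bond to a double bond.

The swapped group stands on C4. That carbon is no end of the new bond, but it is next to C6, which is, and its own bonds to C6 and N7 both change. The phenyl ring sits on C5, the other end of the new bond.

The products are neutral five-membered rings made of C4, N7, N9, C5 and C6, with C6 as the methylene carbon between C4 and C5.

Each structure is optimised at B3LYP-D3(BJ)/def2-SVP, and the harmonic frequencies are computed on it at the same level; a barrier means, for both members, the height above the reactant at its lowest located minimum; gaps of 1.0 kcal/mol or less are left uncalled; every barrier below is computed at B3LYP-D3(BJ)/def2-SVP in the gas phase; a zero-point-corrected energy holds the electronic energy and the zero-point energy of the harmonic vibrations.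

The difluoromethyl member's barrier stands at 18.2 kcal/mol and the 3-furyl member's at 16.5 kcal/mol in electronic energy; the 3-furyl member's is the lower by 1.7 kcal/mol.

In the zero-point-corrected energy, the difluoromethyl member has a barrier of 17.6 kcal/mol and the 3-furyl member one of 15.8 kcal/mol; the gap is 1.8 kcal/mol, and the lower barrier is the 3-furyl member's.

With the change of the kind of energy the difluoromethyl member's barrier moves by -0.6 kcal/mol and the 3-furyl member's by -0.7 kcal/mol: the gap (the 3-furyl member's barrier less the difluoromethyl member's) goes from -1.7 kcal/mol to -1.8 kcal/mol and so moves by 0.1 kcal/mol.

Taking the counted pairs of the class together, 86 pairs of 59 reactions, a barrier's move has a median size of 0.6 kcal/mol, a gap's move one of 0.1 kcal/mol, and eight of ten gaps move by no more than 0.1 kcal/mol; among the 41 pairs with a called gap in electronic energy the order is the same in the zero-point-corrected energy for 36, the other way round for none and too close to call for 5; this pair is among those counted.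

As for a further pair of this class, what the gap is in electronic energy serves as the estimate in the zero-point-corrected energy, and 0.1 kcal/mol is what eight of ten keep within; the barriers themselves move at least twice as far: 0.6 kcal/mol in the median against 0.1 kcal/mol; none of these numbers says how accurate the harmonic treatment is.

This pair's own move of the gap, 0.1 kcal/mol, lies within the 0.1 kcal/mol of eight in ten; the 3-furyl member has the lower barrier in electronic energy and in the zero-point-corrected energy alike: the order holds.

How often such an estimate holds was counted on some computed cases of the class; for further cases it may hold less often.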